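Which bonds change when this ring gives up two of its hydrogens, and how far does the barrier of that step depend on the kind of calculation?

In `COC(OC)[C:7]1=[CH:8][CH2:10][CH:6]=[CH:11][CH2:9]1>>COC(OC)[c:7]1[cH:8][cH:10][cH:6][cH:11][cH:9]1.[H][H]`, the bond to be made is H10-H9, and the bonds to be broken are H10-C10 and C9-H9. As drawn, from left to right, this step is a loss of dihydrogen from a cyclohexa-1,4-diene to an arene.

The reactant has a six-membered carbon ring, which reads C7, C8, C10, C6, C11, C9 and back to C7. It holds two double bonds as drawn, C8-C7 and C11-C6. The ring atoms C10 and C9 each carry two hydrogens. C10 is joined to C8 and C6, and C9 is joined to C11 and C7. These two carbons stand opposite each other in the ring, with two ring atoms between them on either side. H10 is one of the two hydrogens on C10, and H9 is one of the two on C9. C8, C6 and C11 each carry one hydrogen, and these stay in place. C7 is the one ring carbon with a substituent, a dimethoxymethyl group, which is a carbon bearing two methoxy groups and one hydrogen. That group changes no bond as drawn.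

The products are dihydrogen, made of H10 and H9, and a benzene ring with the dimethoxymethyl group on C7. C10 and C9 now each bear a single hydrogen. In the new ring, C10-C8, C10-C6, C7-C9 and C9-C11 gain double-bond character, and C8-C7 and C11-C6 give up the double bond drawn in the reactant.

Barriers from the reactant at its lowest located minimum, in electronic energy, in the gas phase, on geometries optimised at B3LYP-D3(BJ)/def2-SVP. This step's barrier is 48.8 kcal/mol at B3LYP/def2-SVP and 46.5 kcal/mol at B3LYP-D3(BJ)/def2-SVP: it moves by -2.3 kcal/mol. Eight of ten of the 73 steps of its class computed alike show a move between -2.5 kcal/mol and -1.8 kcal/mol, with a median of -2.3 kcal/mol: this step lies inside that span. In eight of ten or more of these steps the class's median, added to the barrier at B3LYP/def2-SVP, gave the barrier at B3LYP-D3(BJ)/def2-SVP to within 0.5 kcal/mol: on a next step of the class computed alike allow for that much. For this step too the sum came within the allowance: 46.5 kcal/mol, 0.0 kcal/mol from its barrier at B3LYP-D3(BJ)/def2-SVP; without the median added the miss is 2.3 kcal/mol; this step is itself among the 73 steps counted.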